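In `CC(C)(C)[N+:4](=[CH2:2])[O-:6].N#C[C:3](C#N)=[CH2:8]>>CC(C)(C)[N:4]1[CH2:2][CH2:8][C:3](C#N)(C#N)[O:6]1`, C2-C8 and O6-C3 form, and C2-N4 and C8-C3 each drop to a single bond; no bond breaks outright as drawn. N4-O6 is drawn as a single bond on both sides of the arrow. One reactant is the nitrone `[CH2:2]=[N+:4]([O-:6])C(C)(C)C`. Its chain of three heavy atoms runs from the methylene end C2 through N4 to O6: C2 is doubly bonded to N4, N4 bears the tert-butyl group and a formal positive charge, and O6 bears a formal negative charge. The other reactant is the alkene `[CH2:8]=[C:3](C#N)C#N`. Its double bond joins the methylene end C8 to C3, and C3 bears both cyano groups, so C8 carries hydrogens alone and C3 carries none. Each end of the chain meets one end of the alkene: the methylene end C2 bonds to the methylene end C8, and O6 bonds to C3, the carbon with the cyano groups. The new carbon-carbon bond links two methylene carbons, and the new carbon-oxygen bond puts oxygen on the carbon that holds both cyano groups. In the product `CC(C)(C)[N:4]1[CH2:2][CH2:8][C:3](C#N)(C#N)[O:6]1` the five-membered ring runs N4, C2, C8, C3, O6 and closes back on N4. Both formal charges are gone: N4 is a neutral ring nitrogen that still bears the tert-butyl group, C2 and C8 are adjacent ring methylene groups, and C3 is a ring carbon with O6, C8 and the two cyano groups as its four neighbours. The tert-butyl group and the cyano groups stand outside the ring, and none of their bonds changes. All of this happens in one reaction step with one saddle point. At that saddle point the reacting atoms C2, C8, C3, O6 and N4 form a ring of five atoms.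

Each number in a solvent rests on single points at the gas-phase geometries, in electronic energy at B3LYP-D3(BJ)/def2-SVP, and is set against the gas phase; the barrier is counted from the complex of the two partners; up to 0.5 kcal/mol counts as about the same. For this step the calculation finds a barrier of 5.1 kcal/mol in the gas phase. For acetonitrile, the conductor-like model lowers the barrier by 1.5 kcal/mol; SMD lowers it by 2.5 kcal/mol. For toluene, the conductor-like model lowers the barrier by 0.8 kcal/mol; SMD lowers it by 1.4 kcal/mol. Of the two solvents in the conductor-like model, acetonitrile gives the lower barrier, by 0.7 kcal/mol. The charges are IAO charges. The labelled atoms are C2, N4 and O6 of the nitrone and C3 and C8 of the alkene, and at them C2-C8 and O6-C3 form and C2-N4 and C8-C3 each drop to a single bond. At the transition state the labelled atoms bear 0.15 e less charge, signs aside, than at the reactant end of the path. In every 100 steps computed alike whose labelled atoms bear over 0.10 e less charge, signs aside, at the transition state, acetonitrile in the conductor-like model lowers the barrier in 31, raises it in 31 and leaves it about the same in 38: this step belongs to the 31 with the lower barrier; in SMD acetonitrile lowers this step's barrier.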